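A: For the step `C[C:10]1=[CH:9][CH2:7][C:2](c2ccoc2)=[CH:4][CH2:1]1>>C[c:10]1[cH:9][cH:7][c:2](-c2ccoc2)[cH:4][cH:1]1.[H][H]`, which number is "the barrier"?

B: Start with the bonds: H7-H1 forms, while H7-C7 and C1-H1 break. C7 and C1 each carry two hydrogens and stand opposite each other in the six-membered ring. That ring has a methyl group on C10 and a five-membered oxygen ring on C2. The step drawn here, read from left to right, is a loss of dihydrogen from a cyclohexa-1,4-diene to an arene.

One saddle point lies between the two ends of this path, yet several numbers can be quoted for it, all correct. Which kind of energy is meant? From which starting point is the climb counted? Take one convention to begin with. What follows is electronic energy at ωB97M-V/def2-TZVP on geometries from B3LYP-D3(BJ)/def2-SVP in the gas phase wherever nothing else is named, with each barrier counted from the reactant at its lowest located minimum. On that convention the step faces a barrier in electronic energy above the reactant at its lowest located minimum at ωB97M-V/def2-TZVP//B3LYP-D3(BJ)/def2-SVP in the gas phase that comes to 51.2 kcal/mol.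

Now go from one kind of energy to the next. Bring in the zero-point motion of the vibrations, and the step has a barrier in electronic energy with zero-point energy above the reactant at its lowest located minimum at ωB97M-V/def2-TZVP//B3LYP-D3(BJ)/def2-SVP in the gas phase that comes to 46.5 kcal/mol. The enthalpy of activation is the heat content of the saddle point minus that of the reactant at constant pressure, with zero-point and thermal energy included. For this step the calculation finds a barrier in enthalpy above the reactant at its lowest located minimum at ωB97M-V/def2-TZVP//B3LYP-D3(BJ)/def2-SVP in the gas phase that comes to 46.0 kcal/mol. Free energy comes next, and here the step has a barrier in free energy (harmonic, 1 atm) above the reactant at its lowest located minimum at ωB97M-V/def2-TZVP//B3LYP-D3(BJ)/def2-SVP in the gas phase that comes to 46.9 kcal/mol.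

The low vibrational modes can be treated in another way, which brings a barrier in free energy (low modes after Grimme, 1 atm) above the reactant at its lowest located minimum at ωB97M-V/def2-TZVP//B3LYP-D3(BJ)/def2-SVP in the gas phase that comes to 46.8 kcal/mol. The standard state is the last setting to change. With the harmonic treatment the step then has a barrier in free energy (harmonic, 1 M) above the reactant at its lowest located minimum at ωB97M-V/def2-TZVP//B3LYP-D3(BJ)/def2-SVP in the gas phase that comes to 46.9 kcal/mol. With the other treatment of the low modes it has a barrier in free energy (low modes after Grimme, 1 M) above the reactant at its lowest located minimum at ωB97M-V/def2-TZVP//B3LYP-D3(BJ)/def2-SVP in the gas phase that comes to 46.8 kcal/mol.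

And the starting point of the count? Return to electronic energy for this question. The path has its own end as a second starting point, and from there the calculation finds a barrier in electronic energy above the minimum at the reactant end of the path at ωB97M-V/def2-TZVP//B3LYP-D3(BJ)/def2-SVP in the gas phase that comes to 51.2 kcal/mol.

Where does the step lead? It ends at `Cc1ccc(-c2ccoc2)cc1` and `[H][H]`. The step has a -0.2 kcal/mol reaction energy in electronic energy between the minima at the two ends of the path at B3LYP-D3(BJ)/def2-SVP in the gas phase. The same step has a 2.4 kcal/mol reaction energy in electronic energy between the minima at the two ends of the path at ωB97M-V/def2-TZVP//B3LYP-D3(BJ)/def2-SVP in the gas phase.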